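`O=[C:8]=[CH:6]Br.FC(F)(F)c1cccc([CH:1]=[O:9])c1>>O=[C:8]1[C@H:6](Br)[C@@H:1](c2cccc(C(F)(F)F)c2)[O:9]1`

`O=[C:8]=[CH:6]Br.CCC[CH:1]=[O:9]>>CCC[C@@H:1]1[C@@H:6](Br)[C:8](=O)[O:9]1`

Taken from left to right as drawn, the one reaction is a [2+2] cycloaddition of a ketene with a carbonyl compound to a beta-lactone and so is the other.

The 3-(trifluoromethyl)phenyl member and the propyl member both have the same ketene on the left-hand side, `O=[C:8]=[CH:6]Br`, in which C6 carries the bromine and is joined to C8 by a double bond. The second molecule on the left-hand side is in each case an aldehyde with the carbonyl group C1-O9: `FC(F)(F)c1cccc([CH:1]=[O:9])c1` in the 3-(trifluoromethyl)phenyl member, `CCC[CH:1]=[O:9]` in the propyl member. On the right-hand side of each reaction stands a single molecule, the beta-lactone `O=[C:8]1[C@H:6](Br)[C@@H:1](c2cccc(C(F)(F)F)c2)[O:9]1` in the 3-(trifluoromethyl)phenyl member and `CCC[C@@H:1]1[C@@H:6](Br)[C:8](=O)[O:9]1` in the propyl member. Its lactone ring has four members. In both reactions the right-hand side has two bonds that the left-hand side lacks: the new bond C6-C1 joins the bromine-bearing ketene carbon to the aldehyde carbon, and the new bond C8-O9 joins the other ketene carbon to the aldehyde oxygen. Two double bonds are gone: C6-C8 drops to a single bond, and so does C1-O9.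

The one group changed from one member to the other is the group on C1. It sits directly on C1 on both sides, and C1 is an atom whose bonds change. On the left-hand side C1 is the carbonyl carbon; on the right-hand side it is the ring carbon between O9 and C6. In the 3-(trifluoromethyl)phenyl member a benzene ring carbon is bound to C1, and the trifluoromethyl group stands further off on that ring, meta to the bond to C1. In the propyl member a methylene end is bound to C1, and the chain runs on through two further carbons.

The four numbers rest on the structures optimised in the gas phase; what is compared throughout is the electronic reaction energy at B3LYP-D3(BJ)/def2-SVP; for both members the reaction energy is taken between the separate, relaxed molecules of the two sides, right-hand side less left-hand side; lower means further towards the negative; at 1.0 kcal/mol or less apart, two reaction energies are too close to call.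

The 3-(trifluoromethyl)phenyl member has a reaction energy of -31.7 kcal/mol in the gas phase, the propyl member one of -35.8 kcal/mol; the propyl member's reaction energy is the lower of the two, by 4.1 kcal/mol.

In a conductor-like polarizable continuum model of acetonitrile the reaction energy of the 3-(trifluoromethyl)phenyl member is -32.0 kcal/mol and that of the propyl member -36.2 kcal/mol; the two differ by 4.2 kcal/mol, with the propyl member the lower.

Subtracting the 3-(trifluoromethyl)phenyl member's reaction energy from the propyl member's gives the energy of a formal exchange: the propyl member's reaction forwards, the 3-(trifluoromethyl)phenyl member's backwards.

Between the gas phase and the conductor-like model of acetonitrile the shifts in reaction energy are -0.3 kcal/mol for the 3-(trifluoromethyl)phenyl member, -0.4 kcal/mol for the propyl member: the difference goes from -4.1 kcal/mol to -4.2 kcal/mol, a change of 0.1 kcal/mol.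

For 461 pairs from 357 reactions of the class, 0.3 kcal/mol is the median size of a difference's change, 0.5 kcal/mol that of a reaction energy's shift; in eight pairs out of ten the change is 0.8 kcal/mol or less; ranking is possible in the gas phase for 393 pairs: in the conductor-like model of acetonitrile the ranking comes out the same in 383, opposite in none, too close to call in 10; that count includes this pair.

In the case of one more pair from this class, the difference in the gas phase is kept as the estimate in the conductor-like model of acetonitrile, with 0.8 kcal/mol either way covering eight cases out of ten; the ranking is kept in 383 of 393 ranked pairs; single reaction energies are shifted more, but less than twice as much: 0.5 kcal/mol against 0.3 kcal/mol in the median; the 0.8 kcal/mol reflects how the differences scatter, not how accurate the continuum model is.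

Carried over unchanged, this pair's difference would be off by 0.1 kcal/mol, within the 0.8 kcal/mol allowed; in the gas phase as in the conductor-like model of acetonitrile, the lower reaction energy belongs to the propyl member.

How often such an estimate holds was counted on some computed cases of the class; for further cases it may hold less often.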